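Exam question: how does the step `C[CH:6](O)O.N=[C:9]=[O:3]>>[H]/N=[C:9](/[OH:3])[C:6](C)(O)O` run, bond by bond, and how high is its barrier?

C6 carries a methyl group, two hydroxyl groups and H6. The methyl group and both hydroxyl groups stay on C6 in this step. C9 is the central carbon of the cumulene, with a double bond to nitrogen on one side and a double bond to O3 on the other. In this step C6-C9 forms, H6-O3 forms, C6-H6 breaks and C9-O3 drops to a single bond. The reacting atoms C6, H6, O3 and C9 form a ring of four atoms at the transition state.

From the structures the forecaster reasoned that a four-centre transfer of a hydrogen bound to carbon should be costly. The forecaster thought the two hydroxyl groups on C6 would help only somewhat. It expected the barrier to stand well above those of ordinary polar additions, with the hydrogen transfer from carbon as the limiting difficulty. The forecaster judged C9 to be a strongly electrophilic centre that would be approached first. C6-C9 should begin to form with C6-H6 still nearly intact, and the hydrogen should then leave for O3 once the cumulene had become polarized. The transition state should lie roughly midway overall and be asynchronous. The path should show two stages through a single saddle point, carbon-carbon bonding and then the hydrogen shift.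

What follows is electronic energy at B3LYP-D3(BJ)/def2-SVP in the gas phase wherever nothing else is named, with each barrier counted from the complex of the two partners. Throughout, by bond order is meant the Wiberg bond order in the IAO basis.

The bonds to watch are C6-C9, H6-O3 and C6-H6. At 3% of the stretch of the path in which the bonds change the electronic energy at B3LYP-D3(BJ)/def2-SVP in the gas phase is 38.4 kcal/mol above the complex of the two partners, with C6-C9 at 2.40 Å (bond order 0.02), H6-O3 at 1.74 Å (0.01), C6-H6 at 1.05 Å (0.80).

Where does the transition state lie? The transition state comes at 52% of the stretch of the path in which the bonds change. The blind forecast that the transition state would be central holds: judged by how far the bond changes have come at the transition state, 49% on average (under 40% early, over 60% late), the transition state is central; the per cent of the stretch says where it lies on the way, which is another measure.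

How high is the barrier? The saddle point stands at a 90.3 kcal/mol barrier in electronic energy above the complex of the two partners at ωB97M-V/def2-TZVP//B3LYP-D3(BJ)/def2-SVP in the gas phase. The path itself has an 89.6 kcal/mol barrier in electronic energy above the complex of the two partners at B3LYP-D3(BJ)/def2-SVP in the gas phase. The blind forecast of 48.0 kcal/mol for the barrier in electronic energy above the complex of the two partners at B3LYP-D3(BJ)/def2-SVP in the gas phase lies 41.6 kcal/mol under the calculated value.

Do the bonds change together or one after the other? The blind forecast that the path would run in two stages does not hold: along the path the bonds change in one stage. Now the sequence. The forecast that C6-C9 would change before C6-H6 along the path has the numbers leaning against it: they put C6-H6 ahead, though not by enough on every measure for a firm call. At the transition state, C6-H6 is further along than C6-C9, and at the transition state, C6-H6 is further along than H6-O3. Bond by bond, C6-H6 is half changed at 45% of the stretch of the path in which the bonds change, H6-O3 is half changed at 55% of that stretch, and C6-C9 is half changed at 59% of that stretch.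

Then come the same three bonds once more. At 96% of the stretch of the path in which the bonds change the electronic energy at B3LYP-D3(BJ)/def2-SVP in the gas phase is 35.9 kcal/mol above the complex of the two partners, with C6-C9 at 1.90 Å (bond order 0.75), H6-O3 at 0.96 Å (0.82), C6-H6 at 2.25 Å (0.00).

At 96% of that stretch the path is not yet at its end: the energy there lies 28.0 kcal/mol above the minimum at the product end of the path. The calculation gives a 7.9 kcal/mol reaction energy in electronic energy between the minima at the two ends of the path at B3LYP-D3(BJ)/def2-SVP in the gas phase.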